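Both paths start from the same two molecules, `Br[C:1]#[N+:5][O-:2]` and `C[C:3](C)=[CH:4]c1ccccc1Cl`. I read the atoms off the drawing. In the one molecule C1 carries the bromine and is triple-bonded to N5, and N5 carries O2. In the other, C3 carries two methyl groups and is double-bonded to C4, and C4 carries one hydrogen and the chlorinated benzene ring. The chain C1, N5, O2 has two ends. Each end takes one new bond, and each new bond goes to one of C3 and C4. C1, N5, O2, C3 and C4 then make up a five-membered ring, whichever way the molecules meet. In both paths C3-C4 drops to a single bond, and C1-N5 is drawn triple at the start and double at the end. At the transition state, too, the reacting atoms form a ring of five atoms in both paths.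

Now the fork. All of it lies in one choice: which carbon of the double bond meets C1?

One way is the methyl-bearing carbon at oxygen path: `Br[C:1]#[N+:5][O-:2].C[C:3](C)=[CH:4]c1ccccc1Cl>>C[C:3]1(C)[O:2][N:5]=[C:1](Br)[C@H:4]1c1ccccc1Cl`. Here C1-C4 forms and O2-C3 forms. The product is `C[C:3]1(C)[O:2][N:5]=[C:1](Br)[C@H:4]1c1ccccc1Cl`. I check the connections in it. C3 ends up bonded to O2, to C4 and to its two methyl groups. C4 ends up bonded to C1, to its hydrogen and to the benzene ring.

The other way is the methyl-bearing carbon at carbon path: `Br[C:1]#[N+:5][O-:2].C[C:3](C)=[CH:4]c1ccccc1Cl>>C[C:3]1(C)[C:1](Br)=[N:5][O:2][C@@H:4]1c1ccccc1Cl`. Here C1-C3 forms and O2-C4 forms. The product is `C[C:3]1(C)[C:1](Br)=[N:5][O:2][C@@H:4]1c1ccccc1Cl`. Now C3 ends up bonded to C1, to C4 and to its two methyl groups. C4 ends up bonded to O2, to its hydrogen and to the benzene ring.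

Same atoms, same ring size, two different sets of connections. I keep three questions open. How far along is each path at its transition state? How high is each barrier? And where do the two transition states differ?

I start with the position on the path. Bond orders are Wiberg bond orders in the IAO basis and charges are IAO charges, at B3LYP-D3(BJ)/def2-SVP. The transition state is early in both paths. Side by side, the two paths are about the same in the mean share of their change in bond order that the two forming bonds have made and the synchronicity, all at the transition state. I leave the bonds there and turn to the energies.

For these, the level is ωB97M-V/def2-TZVP//B3LYP-D3(BJ)/def2-SVP in the gas phase, the energies are given in electronic energy and a barrier is counted from the separated molecules, unless something else is named. Now the two barriers. Going from the methyl-bearing carbon at carbon path to the methyl-bearing carbon at oxygen path lowers the barrier in electronic energy above the separated molecules at ωB97M-V/def2-TZVP//B3LYP-D3(BJ)/def2-SVP in the gas phase by 3.5 kcal/mol, from 12.8 kcal/mol to 9.3 kcal/mol. The verdict comes next: the methyl-bearing carbon at oxygen path is favoured over the methyl-bearing carbon at carbon path, of the paths computed. The barrier in electronic energy above the separated molecules at B3LYP-D3(BJ)/def2-SVP in the gas phase on the methyl-bearing carbon at oxygen path, 4.0 kcal/mol, is lower than that on the methyl-bearing carbon at carbon path, 6.8 kcal/mol. Then I go to the two products, the two rings I drew above. The reaction energy in electronic energy between the separate, relaxed molecules of the two sides at ωB97M-V/def2-TZVP//B3LYP-D3(BJ)/def2-SVP in the gas phase on the methyl-bearing carbon at oxygen path, -61.1 kcal/mol, is lower than that on the methyl-bearing carbon at carbon path, -58.4 kcal/mol.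

The last question is where the transition states differ, and I go to the charges. I take the two carbons of the old double bond. I find 0.09 e on C3 at the transition state of the methyl-bearing carbon at oxygen path and -0.17 e on C4. Across the fork I find 0.04 e on C3 at the transition state of the methyl-bearing carbon at carbon path and -0.12 e on C4. Now the three-atom chain. The drawing has a positive formal charge on N5 and a negative one on O2. At the carbon end of the chain, the charge on C1 at the transition state of the methyl-bearing carbon at oxygen path, -0.12 e, is more positive than that at the transition state of the methyl-bearing carbon at carbon path, -0.15 e. At the oxygen end, the charge on O2 at the transition state of the methyl-bearing carbon at carbon path, -0.30 e, is more positive than that at the transition state of the methyl-bearing carbon at oxygen path, -0.34 e. Does the charge on O2 at the transition state go along with the barrier here?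

In this pair the lower barrier in electronic energy above the separated molecules at ωB97M-V/def2-TZVP//B3LYP-D3(BJ)/def2-SVP in the gas phase goes with the more negative charge on O2 at the transition state.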